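Question: how high is the barrier of the addition of `C=C/C=C/Cl` to `C=CC(=O)OC`, and what has to be named along with the number?

Start from the drawn structures. In the diene `Cl/[CH:2]=[CH:7]/[CH:4]=[CH2:9]` the chlorine sits on C2, while the other end, C9, is a plain methylene. In `COC(=O)[CH:6]=[CH2:8]` the ester group stands on C6, and C8 is again a plain methylene. The product `COC(=O)[C@@H:6]1[C@H:2](Cl)[CH:7]=[CH:4][CH2:9][CH2:8]1` is a six-membered ring in which chlorine and ester group stand on neighbouring carbons. Two bonds form, C9-C8 and C2-C6. C9-C4, C7-C2 and C8-C6 each drop to a single bond, and C4-C7 rises to a double bond. At the transition state the reacting atoms form a ring of six atoms, endo, with the diene s-cis.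

From the structures alone, the forecaster reasoned that the ester group on C6 makes the alkene a better acceptor and should bring the barrier below that of the unsubstituted parent addition. The forecaster thought that the chlorine on C2 would neither speed nor slow the addition much. It expected a small extra cost where chlorine and ester group meet at C2-C6. For the reaction energy, the forecaster argued that trading two pi bonds for two sigma bonds should release a great deal of energy, and that the lost conjugation of the diene would take a little of it back.

Now the convention: what follows is electronic energy at ωB97M-V/def2-TZVP on geometries from B3LYP-D3(BJ)/def2-SVP in the gas phase wherever nothing else is named, with each barrier counted from the separated molecules. For this saddle point the calculation gives a barrier of 16.8 kcal/mol in electronic energy above the separated molecules at ωB97M-V/def2-TZVP//B3LYP-D3(BJ)/def2-SVP in the gas phase. On the height of the climb, the blind forecast of 18.5 kcal/mol for the barrier in electronic energy above the separated molecules at ωB97M-V/def2-TZVP//B3LYP-D3(BJ)/def2-SVP in the gas phase lies 1.7 kcal/mol over the calculated value and counts as a hit. Across the whole step the calculation finds a reaction energy in electronic energy between the separate, relaxed molecules of the two sides at ωB97M-V/def2-TZVP//B3LYP-D3(BJ)/def2-SVP in the gas phase that comes to -47.9 kcal/mol. The blind forecast of -38.0 kcal/mol for the reaction energy in electronic energy between the separate, relaxed molecules of the two sides at ωB97M-V/def2-TZVP//B3LYP-D3(BJ)/def2-SVP in the gas phase lies 9.9 kcal/mol over the calculated value.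

The starting point of the count comes next. The two partners can form a complex on the way in, and from that zero the same saddle point has a barrier of 19.2 kcal/mol in electronic energy above the complex of the two partners at ωB97M-V/def2-TZVP//B3LYP-D3(BJ)/def2-SVP in the gas phase. At the level of the geometry itself, counted from the complex of the two partners the barrier in electronic energy at B3LYP-D3(BJ)/def2-SVP in the gas phase is 4.1 kcal/mol higher than counted from the separated molecules. Keep basis-set superposition in mind: with a double-zeta basis, partners that sit close use each other's basis functions, so the complex and the saddle point both come out a few kcal/mol too low relative to the separated molecules.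

Then the level of theory, on unchanged geometries: with the saddle point and the minima on both sides kept as optimised at B3LYP-D3(BJ)/def2-SVP, the barrier in electronic energy above the separated molecules in the gas phase comes to 9.1 kcal/mol at B3LYP-D3(BJ)/def2-SVP, 7.5 kcal/mol at PBE0-D3(BJ)/def2-SVP, 13.9 kcal/mol at ωB97X-D/def2-SVP and 16.8 kcal/mol at ωB97M-V/def2-TZVP. Against the geometry's own level, in electronic energy in the gas phase, the change from B3LYP-D3(BJ)/def2-SVP to PBE0-D3(BJ)/def2-SVP//B3LYP-D3(BJ)/def2-SVP lowers the barrier, counted from the separated molecules, by 1.6 kcal/mol. In the other direction, in electronic energy in the gas phase, the change from B3LYP-D3(BJ)/def2-SVP to ωB97X-D/def2-SVP//B3LYP-D3(BJ)/def2-SVP raises the barrier, counted from the separated molecules, by 4.8 kcal/mol.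

The medium remains. For the first continuum, going from the gas phase to a conductor-like polarizable continuum model of toluene at B3LYP-D3(BJ)/def2-SVP, in electronic energy, moves the barrier, counted from the separated molecules, by 0.0 kcal/mol, which counts as about the same. For the second, going from the gas phase to a conductor-like polarizable continuum model of acetonitrile at B3LYP-D3(BJ)/def2-SVP, in electronic energy, moves the barrier, counted from the separated molecules, by 0.1 kcal/mol, which counts as about the same.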